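How high is the barrier when this ketene meets this aldehyde, and how far does that number depend on the calculation behind it?

Let us start with the drawing and with the groups at the reacting atoms: `O=[C:2]=[CH:9]C(F)(F)F.CC(C)(C)OC[CH:6]=[O:4]>>CC(C)(C)OC[C@@H:6]1[C@H:9](C(F)(F)F)[C:2](=O)[O:4]1`. As drawn, from left to right, this step is a [2+2] cycloaddition of a ketene with a carbonyl compound to a beta-lactone.

Take the ketene first, `O=[C:2]=[CH:9]C(F)(F)F`. C2 is the central carbon of its two cumulated double bonds. This carbon carries the ketene oxygen and has no other substituent. Its neighbour C9 carries one hydrogen and the trifluoromethyl group, which stands directly on a reacting carbon.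

Now the aldehyde, `CC(C)(C)OC[CH:6]=[O:4]`. C6 is the carbonyl carbon and O4 is its oxygen. C6 carries one hydrogen and a methylene group. That methylene group is joined through an ether oxygen to a tert-butyl group, which places the tert-butoxy group one carbon away from C6.

Next, the changes between these atoms. Two bonds form between the molecules: C9-C6 is a new carbon-carbon bond, and C2-O4 is a new carbon-oxygen bond. C9-C2 drops to a single bond, and C6-O4 drops to a single bond. The ketene oxygen on C2 keeps its double bond.

The product, `CC(C)(C)OC[C@@H:6]1[C@H:9](C(F)(F)F)[C:2](=O)[O:4]1`, has a four-membered ring. Its carbonyl carbon is C2, and C6 and C9 are now stereocentres, each still bearing the substituent it brought along.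

Electronic energies in the gas phase, barriers from the separated molecules; both levels on geometries from B3LYP-D3(BJ)/def2-SVP. This step's barrier reads 25.3 kcal/mol at M06-2X/def2-TZVP and 23.2 kcal/mol at ωB97M-V/def2-TZVP, a move by -2.1 kcal/mol. Of its class 357 steps are computed alike: for them that move has a median of -0.9 kcal/mol, and eight of ten lie between -1.3 kcal/mol and 0.0 kcal/mol: this step lies under the lower end of that span. Add the class's median to a barrier at M06-2X/def2-TZVP: in eight of ten or more of these steps the sum lay within 0.9 kcal/mol of the barrier at ωB97M-V/def2-TZVP; on a next step of the class allow for as much. On this step itself 25.3 kcal/mol with the median added gives 24.4 kcal/mol, 1.2 kcal/mol from the 23.2 kcal/mol at ωB97M-V/def2-TZVP: outside that allowance.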